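In `CS[CH:9]=[C:1]=O.C1CO[CH:8]=[CH:4]C1>>CS[C@@H:9]1[C:1](=O)[C@H:4]2CCCO[C@@H:8]12`, a methylthio group sits on C9, the end of the ketene remote from its oxygen, and a ring oxygen sits next to C8 of the alkene. As drawn, from left to right, this step is a [2+2] cycloaddition of a ketene with an alkene to a cyclobutanone. The ketene `CS[CH:9]=[C:1]=O` is a chain of C9, C1 and one oxygen atom, with C9-C1 a double bond and C1 also doubly bonded to that oxygen. C9 bears one hydrogen and the sulfur of the methylthio group, and C1 bears no hydrogen. The alkene `[CH:4]1=[CH:8]OCCC1` is a six-membered ring of five carbons and one oxygen, and its one double bond is C4-C8. C8 bears one hydrogen and is bonded directly to the ring oxygen. C4 bears one hydrogen and is bonded to a methylene group of the ring, and three methylene groups run in sequence from C4 round to the ring oxygen. Two bonds form. The new bond C9-C8 joins the sulfur-bearing carbon of the ketene to the oxygen-bearing carbon of the alkene, and the new bond C1-C4 joins the central ketene carbon to the alkene carbon that bears the methylene group. C9-C1 drops to a single bond, and C4-C8 drops to a single bond. New in `CS[C@@H:9]1[C:1](=O)[C@H:4]2CCCO[C@H:8]21` is the four-membered ring of C9, C1, C4 and C8, which shares C4-C8 with the six-membered ring. C1 is now a ketone carbon, and C9, C4 and C8 are each drawn with a defined configuration. On geometries from B3LYP-D3(BJ)/def2-SVP throughout: electronic energies in the gas phase, with barriers from the separated molecules. From M06-2X/def2-TZVP to ωB97M-V/def2-TZVP this step's barrier goes from 18.1 kcal/mol to 18.2 kcal/mol: by +0.1 kcal/mol. For that change the class's median is +0.1 kcal/mol over 86 steps computed alike; eight of ten lie between -0.5 kcal/mol and +0.5 kcal/mol; this step lies inside that span. The class's median move, +0.1 kcal/mol, is small: what counts on a next step of this class computed alike is the allowance: the barrier at M06-2X/def2-TZVP with the median added came within 0.6 kcal/mol of the barrier at ωB97M-V/def2-TZVP in eight of ten or more of these steps. Tried on this step: 18.2 kcal/mol expected, 18.2 kcal/mol found at ωB97M-V/def2-TZVP: off by 0.0 kcal/mol, inside the allowance.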